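Which bonds have to be made and broken in `N#CC[N:7]=[N+:3]=[N-:1].CC(C)O[CH:2]=[CH2:8]>>CC(C)O[C@H:2]1[N:7](CC#N)[N:3]=[N:1][CH2:8]1`? Two bonds form, N7-C2 and N1-C8, and none breaks outright. N7-N3 drops to a single bond, and C2-C8 drops to a single bond. N3-N1 is drawn as a double bond on both sides of the arrow.

The left partner is an organic azide. Its chain of three nitrogens runs from N7, which carries the cyanomethyl group, through N3, with a formal positive charge, to the terminal N1, with a formal negative charge. The right partner is a vinyl ether: C2 carries the oxygen of the isopropoxy group and one hydrogen, and C8 is the methylene end of the double bond.

The labels of the product tell which end meets which. N7, the substituted nitrogen, is joined to C2, the carbon bearing oxygen, and the terminal N1 is joined to C8. Three atoms of the azide and two of the vinyl ether make up a ring of five atoms as drawn, in the sequence C2, N7, N3, N1, C8. The product carries formal charges on none of its atoms. In the ring, N7 keeps the cyanomethyl group, C8 is a methylene group, and C2 carries four different groups: hydrogen, the isopropoxy oxygen, N7 and C8. The cyano group and the isopropyl group stand unchanged on both sides.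

All of this belongs to one reaction step with one saddle point, where the reacting atoms form a ring of five atoms. The question now is how high the barrier to that saddle point stands.

Energies are electronic, at B3LYP-D3(BJ)/def2-SVP; the barrier is counted from the complex of the two partners; each number in a solvent rests on single points at the gas-phase geometries and is set against the gas phase; 0.5 kcal/mol or less counts as about the same. For this cycloaddition the calculation finds a barrier of 18.3 kcal/mol in the gas phase. With the conductor-like model, acetonitrile lowers the barrier by 0.8 kcal/mol; toluene lowers it by 0.4 kcal/mol: the second counts as about the same as in the gas phase. With SMD, acetonitrile lowers the barrier by 2.2 kcal/mol; toluene lowers it by 2.1 kcal/mol. The two continuum models part most for toluene: SMD gives a barrier 1.7 kcal/mol lower than the conductor-like model. Charges are IAO charges. The labelled atoms are N7, N3 and N1 of the azide and C2 and C8 of the vinyl ether: N7-C2 and N1-C8 form, N7-N3 and C2-C8 drop to single bonds, and N3-N1 is drawn as a double bond on both sides. The labelled atoms bear 0.17 e less charge, whatever its sign, at the transition state than at the reactant end of the path. Of every 100 steps computed alike whose labelled atoms bear over 0.10 e less charge, signs aside, at the transition state, acetonitrile in the conductor-like model lowers the barrier in 31, leaves it about the same in 36 and raises it in 33: this step is one of the 31 with the lower barrier; in SMD acetonitrile lowers this step's barrier.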